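`N#Cc1cccc([C:7](=[CH2:6])[N-:1][N+:5]#[C:2]c2ccccc2)c1`

The bonds to account for here are C2-C6, N1-C7, C2-N5 and C7-C6, and this is the reaction that involves them: `N#Cc1cccc([C:7](=[CH2:6])[N-:1][N+:5]#[C:2]c2ccccc2)c1>>N#Cc1cccc([C:7]2=[N:1][N:5]=[C:2](c3ccccc3)[CH2:6]2)c1`. As drawn, from left to right, this step is a 1,5-electrocyclisation of an N-vinyl nitrile imine.

With a pencil in hand, I start with the reactant, `[CH2:6]=[C:7]([N-:1][N+:5]#[C:2]c1ccccc1)c1cccc(C#N)c1`. Its reacting chain runs C6, C7, N1, N5, C2: five atoms in a row, open at both ends. C6 is a methylene end carrying two hydrogens, joined to C7 by a double bond. C7 is the substituted vinyl carbon: besides C6, it holds N1 and an aryl ring. That ring is a benzene ring with a cyano group meta to the point where C7 is attached. N1 carries a formal negative charge and has no substituent. N5 carries a formal positive charge, also has no substituent, and is tied to C2 by a triple bond. C2 bears an unsubstituted phenyl ring, so in the reactant it has two neighbours: N5 and that ring.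

Now the product, `N#Cc1cccc(C2=NN=C(c3ccccc3)C2)c1`. It has a five-membered ring made of three carbons and two nitrogens, and it carries no formal charges. The aryl ring with its cyano group and the phenyl ring both hang on that new ring.

Walking through the labels gives the bookkeeping. C2-C6 forms, and this new bond joins the two ends of the chain. N1-C7 rises to a double bond. C7-C6 drops to a single bond. C2-N5 is triple in the reactant and double in the product. That makes one new bond and three bonds whose drawn order changes, with no bond broken outright. Nothing leaves and nothing comes in, so reactant and product are isomers.

The substituents stay where they were. C7 keeps its aryl ring and C2 keeps its phenyl ring, which gives C2 three neighbours in the product: N5, the phenyl ring and C6. C6 keeps its two hydrogens and now stands as the ring methylene between C2 and C7.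

Energies are electronic, at B3LYP-D3(BJ)/def2-SVP in the gas phase, counted from the minimum at the reactant end of the path; how far a bond has come means the share made of its change in Wiberg bond order between the path's two ends. This step's barrier is 16.4 kcal/mol and its reaction energy -41.3 kcal/mol. The saddle point has C2-C6 at 2.41 Å (bond order 0.31). The 104 steps of its class, computed alike, have a median of 26% for how far the forming bond has come at the saddle point, and eight of ten lie between 25% and 28%; here it is 26%: this step lies at that median. Cut in two at their median reaction energy, -39.9 kcal/mol, these steps stand so: the more downhill half has its saddle points at a median of 26%, the other half at 27%: within a point of each other: in this class the two halves do not part; this step is of the more downhill half. Taken class by class, 154 classes computed alike: the classes' saddle points lie at a median of 26% in the third with the most downhill median reaction energies (-108.0 kcal/mol to -35.0 kcal/mol), 39% in the middle third, 51% in the third at the uphill end (-10.0 kcal/mol to +38.3 kcal/mol); this step's class, at -39.9 kcal/mol, belongs to the first third; for related steps textbooks know this direction, the more downhill the earlier the saddle point, as the Hammond postulate. Eight of ten or more of the steps of this step's class keep within 2 points of its median; allow for as much on a next step of the class. B3LYP-D3(BJ)/def2-SVP puts this step's reaction energy too high: on the same geometries ωB97M-V/def2-TZVP gives -51.6 kcal/mol. At ωB97M-V/def2-TZVP the median reaction energy for this step's class would be about -51 kcal/mol in place of -39.9 kcal/mol.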